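How do a secondary alcohol and a small nitroso molecule trade a carbon and a hydrogen in one step, and what does that cost?

I read the structures. The reactants are `CC[CH:7]([OH:2])[CH2:6]C` and `[O:8]=[NH:1]`. The products are `CC[CH:7]=[O:2]` and `C[CH2:6][NH:1][OH:8]`. C7 is the carbinol carbon. It carries O2, and O2 carries H2. C7 has an ethyl group on each side, and C6 is the methylene carbon of one of them. The other partner is N1 double bonded to O8, with one hydrogen on N1.

Now I list the changes. N1-C6 forms. O8-H2 forms. C6-C7 breaks. H2-O2 breaks. In the drawn structures C7-O2 rises to a double bond and N1-O8 drops to a single bond. I trace the atoms round: C7, C6, N1, O8, H2, O2. The reacting atoms form a ring of six atoms at the saddle point.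

I have three things to ask. How long are the four forming and breaking bonds at the saddle point? Which of them has changed by the greatest share? Does the saddle point look like either side?

The energies are electronic energies at B3LYP-D3/TZVP in the gas phase, each side as the set optimised it, each molecule on its own: the energies and the saddle point come from the RGD1 data set, which assigned the saddle point to this reaction with a trained classifier and reports no path followed from it at a DFT level. Ours are the bond orders (Wiberg, IAO basis) and the IAO charges, at B3LYP-D3(BJ)/def2-SVP on the set's geometries.

I take the distances as my opening question, and the optimised saddle point has lengths of 2.25 Å for N1-C6 and 1.31 Å for O8-H2 and 2.30 Å for C6-C7 and 1.11 Å for H2-O2 at the transition state.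

Next I ask about the carbon skeleton. In the computed bond orders, C6-C7 has made 63% of its change in bond order. For the new bond to nitrogen, N1-C6 has made 42% of its change in bond order. I set the two side by side: C6-C7 is further along than N1-C6 at the transition state.

Now the hydrogen. On the alcohol side, H2-O2 has made 39% of its change in bond order at the transition state, and on the nitroso side, O8-H2 has made 38% of its change in bond order. Against the carbon-carbon bond, C6-C7 is further along than H2-O2 at the transition state. For the two new bonds, N1-C6 and O8-H2 are about equally far along at the transition state.

What about the two bonds that only change order? The analysis shows a C7-O2 bond order of 1.37 at the transition state and an N1-O8 bond order of 1.44.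

I ask where the saddle point stands overall. On average the four forming and breaking bonds stand at 45% of their change in bond order, and the transition state is central.

Only now the energies. How high is the climb? The calculation finds a 52.6 kcal/mol barrier above the separate reactants. How do the two sides compare? The step comes with a -19.4 kcal/mol reaction energy. And the way back? The back reaction faces a reverse barrier of 71.9 kcal/mol above the separate products. A second calculation, at the more reliable ωB97M-V/def2-TZVP//B3LYP-D3(BJ)/def2-SVP and with each molecule at its lowest located minimum, gives this step a forward barrier of 62.9 kcal/mol.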